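`C[N-:4][N+:1]#[C:6]c1ccc(F)cc1.c1csc([C:7]#[CH:8])c1>>C[n:4]1[n:1][c:6](-c2ccc(F)cc2)[cH:8][c:7]1-c1cccs1`

`C[N-:4][N+:1]#[C:6]c1ccc(F)cc1.COC[C:7]#[CH:8]>>COC[c:7]1[n:4](C)[n:1][c:6](-c2ccc(F)cc2)[cH:8]1`

One class holds both reactions shown: taken from left to right as drawn, either one is a 1,3-dipolar cycloaddition of a nitrile imine to an alkyne.

The 2-thienyl member and the methoxymethyl member differ in one group, the one on C7: a thiophene ring joined through its carbon beside sulfur in the 2-thienyl member, and a methylene carbon bearing a methoxy oxygen in the methoxymethyl member. On the left-hand side of each reaction stand two molecules. One is the same nitrile imine in both members, with a methyl group on N4, a para-fluorophenyl group on C6, a negative formal charge on N4 and a positive formal charge on N1. The other is a terminal alkyne, with C7 triply bonded to C8 and a hydrogen on C8. On the right-hand side of each reaction stands one molecule, a pyrazole, whose five-membered ring runs through N4, N1, C6, C8 and C7. Two bonds are new there: C6-C8 and N4-C7. No bond between labelled atoms is gone, and the two formal charges are absent. C6-N1 and C8-C7, triple bonds on the left-hand side, are ring bonds on the right-hand side. In either member the changed group is attached directly to C7, an atom of the new bond N4-C7. On the left-hand side it stands at the substituted end of the alkyne, and on the right-hand side at the ring carbon bonded to N4 and C8. The other new bond, C6-C8, lies one atom further off, at the neighbour of C7.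

Either member's reaction energy is a difference between the separate, relaxed molecules of the two sides: right-hand side less left-hand side; which member has the lower, that is the more negative, reaction energy is said only for differences above 1.0 kcal/mol; reactants and products keep the structures optimised at B3LYP-D3(BJ)/def2-SVP, at whichever level their energy is computed; the four reaction energies are electronic energies, computed for the gas phase.

Taken at B3LYP-D3(BJ)/def2-SVP, the reaction energy is -112.1 kcal/mol in the 2-thienyl member's case and -116.1 kcal/mol in the methoxymethyl member's: the methoxymethyl member is lower in reaction energy by 4.0 kcal/mol.

At ωB97M-V/def2-TZVP, -114.2 kcal/mol is computed as the reaction energy of the 2-thienyl member, -116.9 kcal/mol as that of the methoxymethyl member: the methoxymethyl member is lower in reaction energy by 2.7 kcal/mol.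

The methoxymethyl member's reaction energy less the 2-thienyl member's equals the energy of an exchange on paper, in which the methoxymethyl member's reaction runs forwards and the 2-thienyl member's backwards.

As the level changes, the 2-thienyl member's reaction energy shifts by -2.1 kcal/mol, the methoxymethyl member's by -0.8 kcal/mol; the difference was -4.0 kcal/mol and becomes -2.7 kcal/mol: a change of 1.3 kcal/mol.

For this class the count runs over 114 pairs, which draw on 136 reactions: 0.4 kcal/mol is the median size of a difference's change, 2.5 kcal/mol that of a reaction energy's shift; in eight pairs out of ten the change is 1.1 kcal/mol or less; a lower member can be named at B3LYP-D3(BJ)/def2-SVP in 87 pairs: at ωB97M-V/def2-TZVP the same member is lower in 83, the other in none, and the call is too close in 4; this pair was itself counted.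

In the case of one more pair from this class, take the difference as it stands at B3LYP-D3(BJ)/def2-SVP and use that value at ωB97M-V/def2-TZVP: eight pairs out of ten stay within 1.1 kcal/mol; of the 87 ranked pairs the ranking survives in 83; for a single reaction energy the median shift is 2.5 kcal/mol, two times the difference's 0.4 kcal/mol or more; the counts compare one setting with the other and give no verdict on either level.

This pair's own difference changes by 1.3 kcal/mol between the two settings, outside the rule's 1.1 kcal/mol; the ranking is the same both times: the methoxymethyl member lies lower at B3LYP-D3(BJ)/def2-SVP and at ωB97M-V/def2-TZVP.

How often such an estimate holds was counted on some computed cases of the class; for further cases it may hold less often.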